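`[O:6]=[CH2:2].C/[N:4]=[CH:1]\[NH:7]N`

Two bonds have to be made, C2-H7 and N4-O6, and one has to be broken, N7-H7. The partners are formaldehyde, `[O:6]=[CH2:2]`, and the amidine-type hydrazine `C/[N:4]=[CH:1]\[NH:7]N`; what comes out is `C[N:4]([O:6][CH3:2])/[CH:1]=[N:7]/N`. Reading the drawings, the oxygen O6 ends up attached to N4, the nitrogen that carries the methyl group, while H7 leaves N7 and lands on the carbonyl carbon C2, turning it into a methyl group. The rest is bookkeeping of double bonds. C2-O6 drops to a single bond. N4-C1 drops to a single bond as well, and C1-N7 rises to a double bond, so the carbon-nitrogen double bond moves from one side of C1 to the other. At the saddle point the reacting atoms form a ring of six atoms: C2, O6, N4, C1, N7 and H7.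

For somebody who wants to judge a step like this, the open questions are plain. How high is the barrier? And how does the number depend on the level at which the energy is taken? The saddle point and the minima on both sides were optimised at one level, B3LYP-D3(BJ)/def2-SVP; every other level is a single point on those structures. A word on conventions comes next: the level is B3LYP-D3(BJ)/def2-SVP in the gas phase and the energies are given in electronic energy, unless something else is named; a barrier is counted from the separated molecules.

With the geometry's own level, the calculation finds a barrier of 46.9 kcal/mol in electronic energy above the separated molecules at B3LYP-D3(BJ)/def2-SVP in the gas phase. Leaving the dispersion term out gives a barrier of 51.5 kcal/mol in electronic energy above the separated molecules at B3LYP/def2-SVP//B3LYP-D3(BJ)/def2-SVP in the gas phase. The next level in the series yields a barrier of 61.2 kcal/mol in electronic energy above the separated molecules at M06-2X/def2-TZVP//B3LYP-D3(BJ)/def2-SVP in the gas phase. The fourth level returns a barrier of 60.6 kcal/mol in electronic energy above the separated molecules at ωB97M-V/def2-TZVP//B3LYP-D3(BJ)/def2-SVP in the gas phase.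

Now the differences against the geometry's own level, in the same order. As for dispersion, at B3LYP-D3(BJ)/def2-SVP, in electronic energy, the D3(BJ) dispersion term lowers the barrier, counted from the separated molecules, by 4.6 kcal/mol. Going from B3LYP-D3(BJ)/def2-SVP to M06-2X/def2-TZVP//B3LYP-D3(BJ)/def2-SVP, in electronic energy in the gas phase, raises the barrier, counted from the separated molecules, by 14.3 kcal/mol. Going from B3LYP-D3(BJ)/def2-SVP to ωB97M-V/def2-TZVP//B3LYP-D3(BJ)/def2-SVP, in electronic energy in the gas phase, raises the barrier, counted from the separated molecules, by 13.8 kcal/mol.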